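Student: In `[H]/N=[C:3](\[C:2](C)=[O:9])[CH:7](C)C>>[H]/N=[C:3]1\[O:9][C:2]1(C)[CH:7](C)C`, which bonds change, and what does the saddle point look like?

Tutor: Look at the ring of four atoms in which everything happens: C7, C2, O9 and C3. In the reactant `[H]/N=[C:3](\[C:2](C)=[O:9])[CH:7](C)C`, C3 is the imine carbon. It holds the isopropyl carbon C7 on one side and the carbonyl carbon C2 on the other, and C2 bears a methyl group and the oxygen O9. In the product `[H]/N=[C:3]1\[O:9][C:2]1(C)[CH:7](C)C`, the isopropyl group sits on C2, and C3, O9 and C2 make a three-membered ring. Set the two pictures side by side. C7-C3 breaks. C7-C2 forms. C3-O9 forms, which closes the small ring. C2-O9 drops to a single bond. So an alkyl group changes its partner from one carbon to the neighbouring one, and the oxygen takes up the place left open on C3.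

That leaves questions the drawing cannot answer. How far is C7 from its old and its new partner at the saddle point? Has the oxygen already reached C3 there?

For the distances, the calculation gives C7-C2 at 1.92 Å and C3-O9 at 2.33 Å and C7-C3 at 2.29 Å at the transition state.

Distances alone do not say how much of each bond is present, so we turn to bond orders; bond orders are Wiberg bond orders in the IAO basis and charges are IAO charges, at B3LYP-D3(BJ)/def2-SVP on the data set's geometries. For the old bond of the isopropyl carbon, the calculation finds that C7-C3 has made 76% of its change in bond order at the transition state. For its new bond, C7-C2 has made 50% of its change in bond order. On the ring closure by oxygen, C3-O9 has made 14% of its change in bond order. Comparing the two new bonds directly: at the transition state, C3-O9 is less advanced than C7-C2. What has become of the carbonyl bond? The calculation gives a C2-O9 bond order of 1.40 at the transition state.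

Does the saddle point look like the reactant or like the product? Over the whole set, the three forming and breaking bonds have made 46% of their change in bond order on average at the transition state, and this is a central transition state.

Now the energies, with a word on conventions: unless something else is named, an energy here is an electronic energy at B3LYP-D3/TZVP in the gas phase, and a barrier is counted from the reactant as the data set optimised it on its own. The energies are the RGD1 data set's own, at B3LYP-D3/TZVP; the set assigned the saddle point to this reaction with a trained classifier and reports no path followed from it at a DFT level; bond orders and charges are ours, at B3LYP-D3(BJ)/def2-SVP on the data set's geometries. How high is the climb? The calculation gives a 69.7 kcal/mol barrier in electronic energy at B3LYP-D3/TZVP in the gas phase (above the reactant as the data set optimised it on its own). How do the two sides compare? It gives a reaction energy of 24.2 kcal/mol in electronic energy at B3LYP-D3/TZVP in the gas phase (between the molecules of the two sides, each as the data set optimised it on its own). For the way back, it gives a 45.4 kcal/mol reverse barrier in electronic energy at B3LYP-D3/TZVP in the gas phase (above the product as the data set optimised it on its own).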